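`O=[S:1]1(=O)[CH2:10][CH:4]=[CH:2][C:9](c2ccc(F)cc2)=[CH:8][CH2:5]1`

The sulfur S1 carries two oxo groups and stands in a seven-membered ring between two methylene carbons, C10 and C5. C10 is bonded to C4, which is double-bonded to C2. C5 is bonded to C8, which is double-bonded to C9. C2 and C9 are joined by a single bond, and C9 carries the para-fluorophenyl group. The reaction as drawn is `O=[S:1]1(=O)[CH2:10][CH:4]=[CH:2][C:9](c2ccc(F)cc2)=[CH:8][CH2:5]1>>O=[S:1]=O.Fc1ccc(/[C:9](=[CH:2]/[CH:4]=[CH2:10])[CH:8]=[CH2:5])cc1`. The step drawn here, read from left to right, is a cheletropic loss of sulfur dioxide from a 2,7-dihydrothiepine 1,1-dioxide to a hexa-1,3,5-triene whose middle double bond is cis along the chain. Two bonds break, C10-S1 and C5-S1. C10-C4, C2-C9 and C8-C5 rise to double bonds, while C4-C2 and C9-C8 drop to single bonds.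

From these structures one would expect the barrier to be set mainly by how far the two carbon-sulfur bonds must stretch. The forecaster reasoned that the flexible seven-membered ring would let the diene twist to accept the new pi bonds. The forecaster judged that the barrier would stay clearly below that of a simple bimolecular fragmentation. The fluorophenyl group on C9 should make the two ends of the ring inequivalent. The forecaster reasoned that radical or negative character at C5 would spread through C8 onto C9 and into the aryl ring. The forecaster mistakenly held that the same character at C10 would reach C9, though only at the far end, through C4 and C2; in fact it would spread onto C2 and C8, not C9. The forecaster concluded that C5-S1 would lengthen ahead of C10-S1. The forecaster reasoned that the sulfur would have to move well away before the triene could take shape, and that a strong release of energy would pull the transition state toward the reactant. The forecaster concluded that the transition state should be central. The forecaster assumed that the path would run in one stage through one transition state.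

Now the calculation. The level is B3LYP-D3(BJ)/def2-SVP in the gas phase and the energies are given in electronic energy, unless something else is named; a barrier is counted from the minimum at the reactant end of the path. By bond order is meant the Wiberg bond order in the IAO basis. Along the path the two bonds to watch are C10-S1 and C5-S1: at 50% of the stretch of the path in which the bonds change the electronic energy at B3LYP-D3(BJ)/def2-SVP in the gas phase is 23.4 kcal/mol above the minimum at the reactant end of the path, with C10-S1 at 2.23 Å (bond order 0.35), C5-S1 at 2.52 Å (0.20).

Where does the transition state lie? The transition state comes at 51% of the stretch of the path in which the bonds change. The blind forecast that the transition state would be central does not hold: judged by how far the bond changes have come at the transition state, 65% on average (under 40% early, over 60% late), the transition state is late; the per cent of the stretch says where it lies on the way, which is another measure.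

How high is the barrier? One figure is a barrier of 40.2 kcal/mol in electronic energy above the minimum at the reactant end of the path at ωB97M-V/def2-TZVP//B3LYP-D3(BJ)/def2-SVP in the gas phase. The path's own barrier is a barrier of 23.3 kcal/mol in electronic energy above the minimum at the reactant end of the path at B3LYP-D3(BJ)/def2-SVP in the gas phase. The blind forecast of 27.0 kcal/mol for the barrier in electronic energy above the minimum at the reactant end of the path at B3LYP-D3(BJ)/def2-SVP in the gas phase came out 3.7 kcal/mol too high.

Do the two carbon-sulfur bonds change together or one after the other? C5-S1 is half changed at 34% of the stretch of the path in which the bonds change, and C10-S1 is half changed at 47% of that stretch. At the transition state, C5-S1 is further along than C10-S1. The blind forecast that C5-S1 would change before C10-S1 along the path has the numbers leaning for it: they put C5-S1 ahead, though not by enough on every measure for a firm call.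

As for the shape of the path, the forecast that the path would run in one stage holds: along the path the bonds change in one stage.

Then, for C10-S1 and C5-S1, at 98% of the stretch of the path in which the bonds change the electronic energy at B3LYP-D3(BJ)/def2-SVP in the gas phase is 19.0 kcal/mol above the minimum at the reactant end of the path, with C10-S1 at 2.71 Å (bond order 0.09), C5-S1 at 2.94 Å (0.03). At 98% of that stretch the path is not yet at its end: the energy there lies 13.1 kcal/mol above the minimum at the product end of the path. The step has a 5.9 kcal/mol reaction energy in electronic energy between the minima at the two ends of the path at B3LYP-D3(BJ)/def2-SVP in the gas phase. The forecaster's guess of a strong release of energy does not hold at this level: the step is uphill in electronic energy. This step's reaction energy is better taken from ωB97M-V/def2-TZVP, which on the same geometries gives +18.1 kcal/mol.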